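The question: which bonds change in the step `C=[C:2](C)[CH:9]=O.N/[CH:3]=[CH:7]\O>>C=[C:2](C)[C@@H:3](N)[C@@H:7](O)[CH:9]=O`, and how does its barrier stand between two kinds of calculation and among the steps of its class? The aldehyde carbon C9 bears one hydrogen and the carbonyl oxygen, and a single bond joins it to C2. C2 is an alkene carbon: it carries a methyl group and a double bond to a terminal methylene group. The other molecule is a two-carbon alkene with a heteroatom group on each end. C3 bears an amino group and one hydrogen, C7 a hydroxyl group and one hydrogen, and as drawn the amino and hydroxyl groups stand on the same side of the double bond between C3 and C7. The steps of its class are taken from two public data sets and computed anew: those in which the same pattern of bonds between the same elements forms, breaks and changes in order. In this step the formyl group changes its carbon partner. C2-C9 breaks. C2-C3 forms, and C9-C7 forms, so two bonds form and one breaks. C7-C3 drops to a single bond. The atoms C2, C3, C7 and C9 are the reacting atoms, and at the saddle point they form a ring of four atoms. The hydrogens on C3, C7 and C9 stay where they are as drawn, and the amino, hydroxyl, methyl and methylene groups and the carbonyl oxygen stay on their carbons. The product `C=[C:2](C)[C@@H:3](N)[C@@H:7](O)[CH:9]=O` is an open chain with the former alkene carbons inserted between C2 and C9. C2 now bears C3, C3 bears C2 and C7 as a saturated stereocentre, and C7 is a stereocentre that bears the formyl group.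
The geometries come from B3LYP-D3(BJ)/def2-SVP; the barriers, electronic energies in the gas phase, count from the separated molecules. The barrier of this step: 50.8 kcal/mol at M06-2X/def2-TZVP; 50.9 kcal/mol at ωB97M-V/def2-TZVP; the move, +0.1 kcal/mol. Eight of ten of the 189 steps of its class computed alike show a move between -1.0 kcal/mol and +1.5 kcal/mol, with a median of +0.1 kcal/mol: this step lies inside that span. A small median move, +0.1 kcal/mol: what counts on a next step of this class computed alike is the allowance, 1.4 kcal/mol around the barrier at M06-2X/def2-TZVP with the median added: it held in eight of ten or more of these steps. For this step too the sum came within the allowance: 50.9 kcal/mol, 0.0 kcal/mol from its barrier at ωB97M-V/def2-TZVP; taken as it is, the barrier at M06-2X/def2-TZVP misses that at ωB97M-V/def2-TZVP by 0.1 kcal/mol; this step is itself among the 189 steps counted.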